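`C[C:7]#[N+:5][O-:9].O=[N+]([O-])/[CH:6]=[CH:8]/C(F)(F)F>>C[C:7]1=[N:5][O:9][C@H:8](C(F)(F)F)[C@H:6]1[N+](=O)[O-]`

`C[C:7]#[N+:5][O-:9].O=[N+]([O-])/[CH:6]=[CH:8]/C1CC1>>C[C:7]1=[N:5][O:9][C@@H:8](C2CC2)[C@@H:6]1[N+](=O)[O-]`

As drawn, from left to right, either reaction is a 1,3-dipolar cycloaddition of a nitrile oxide to an alkene.

Single change between the two drawings: the group on C8. In the trifluoromethyl member it is a carbon carrying three fluorines; in the cyclopropyl member it is a three-membered carbon ring, attached through one of its ring carbons. Everything else in the two alkenes is drawn alike.

Both members start from the same nitrile oxide, acetonitrile oxide. A methyl group sits on C7, C7 is triple-bonded to N5, and N5 is bonded to O9. N5 carries the formal positive charge and O9 the formal negative one. The other molecule in each member is a nitroalkene: C6 and C8 are joined by a double bond, each carries one hydrogen, and the nitro group is on C6.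

In both members, C7-C6 forms and O9-C8 forms. C6-C8 drops to a single bond. C7-N5, triple in the nitrile oxide, is a double bond in the product.

The varied group therefore sits directly on a reacting atom, the carbon that receives O9.

Each product is a five-membered ring running C7, N5, O9, C8, C6. The methyl group stays on C7, the nitro group on C6, and the varied group on C8.

No structure is optimised anew in the solvent model: the geometries are the gas-phase ones; a barrier means, for both members, the height above the separated molecules; the numbers compared are electronic energies at B3LYP-D3(BJ)/def2-SVP; no lower barrier is named where the two lie within 1.0 kcal/mol.

In the gas phase the barrier is 2.7 kcal/mol for the trifluoromethyl member and 6.5 kcal/mol for the cyclopropyl member: the trifluoromethyl member has the lower barrier, by 3.8 kcal/mol.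

In a conductor-like polarizable continuum model of toluene, the trifluoromethyl member has a barrier of 4.0 kcal/mol and the cyclopropyl member one of 8.3 kcal/mol; the gap is 4.3 kcal/mol, and the lower barrier is the trifluoromethyl member's.

The trifluoromethyl member's barrier moves by +1.3 kcal/mol from the gas phase to the conductor-like model of toluene, the cyclopropyl member's by +1.8 kcal/mol; with its sign, as the cyclopropyl member's barrier less the trifluoromethyl member's, the gap reads +3.8 kcal/mol and then +4.3 kcal/mol: a move of 0.5 kcal/mol.

Among 781 counted pairs that 884 reactions of the class form, barriers move by 0.9 kcal/mol in the median, gaps by 0.2 kcal/mol, each taken without its sign; in eight of ten pairs the gap moves by 0.4 kcal/mol at most; among the 445 pairs with a called gap in the gas phase the order is the same in the conductor-like model of toluene for 420, the other way round for none and too close to call for 25; this pair is one of those counted.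

For a further pair of this class, carry the gap over from the gas phase to the conductor-like model of toluene unchanged and allow 0.4 kcal/mol, which covers eight cases of ten; the barriers themselves move at least twice as far: 0.9 kcal/mol in the median against 0.2 kcal/mol; these numbers are on the change of medium alone, not on how true the continuum model is.

This pair's gap moves by 0.5 kcal/mol, beyond the allowance of 0.4 kcal/mol; and the order stands: the lower barrier is the trifluoromethyl member's in the gas phase and in the conductor-like model of toluene.

How often such an estimate holds was counted on some computed cases of the class; for further cases it may hold less often.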